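`CC(=O)[N-:2][N+:1](C)=[CH2:8].COC(=O)OC[C:9]#[CH:4]`

Start from the bonds in question, C8-C9 and N2-C4, and from the reaction as drawn: `CC(=O)[N-:2][N+:1](C)=[CH2:8].COC(=O)OC[C:9]#[CH:4]>>COC(=O)OC[C:9]1=[CH:4][N:2](C(C)=O)[N:1](C)[CH2:8]1`. What has to be made? Neither bond exists on the left, and both stand in the five-membered ring on the right, which runs through N1, N2, C4, C9 and C8. C8 is the methylene end of `[CH2:8]=[N+:1](C)[N-:2]C(C)=O`, joined to N1, which bears the methyl group and the positive formal charge; N2 bears the acetyl group and the negative one. In `[CH:4]#[C:9]COC(=O)OC`, C4 is the terminal alkyne carbon, and C9 carries the methylene group with the carbonate. What has to be given up? C8-N1 drops to a single bond, and C9-C4 is drawn triple on the left and double on the right.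

As drawn, from left to right, this step is a 1,3-dipolar cycloaddition of an azomethine imine to an alkyne.

What has to be known next is where the structures come from. The saddle point and the minima on both sides were optimised at B3LYP-D3(BJ)/def2-SVP, and each other level named here is a single point on those structures. Unless something else is named, an energy here is an electronic energy at B3LYP-D3(BJ)/def2-SVP in the gas phase and a barrier is counted from the separated molecules. Two questions stay open. How high is the barrier? How far does that number differ from one level to another?

A sceptic asks for the differences ahead of the heights. What does a single point at B3LYP-D3(BJ)/def2-TZVP do to the barrier? From B3LYP-D3(BJ)/def2-SVP to B3LYP-D3(BJ)/def2-TZVP//B3LYP-D3(BJ)/def2-SVP the barrier, counted from the separated molecules, rises by 5.1 kcal/mol; both barriers are in electronic energy in the gas phase. And a single point at ωB97X-D/def2-TZVP? From B3LYP-D3(BJ)/def2-SVP to ωB97X-D/def2-TZVP//B3LYP-D3(BJ)/def2-SVP the barrier, counted from the separated molecules, rises by 7.5 kcal/mol; both barriers are in electronic energy in the gas phase.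

A difference alone leaves the height unknown, and a height means nothing until its level is named. What, then, are the barriers themselves? Keeping the structures of the saddle point and of the minima on both sides as B3LYP-D3(BJ)/def2-SVP gave them, the barrier in electronic energy above the separated molecules in the gas phase is 3.5 kcal/mol at B3LYP-D3(BJ)/def2-SVP, 8.6 kcal/mol at B3LYP-D3(BJ)/def2-TZVP and 11.0 kcal/mol at ωB97X-D/def2-TZVP.

What separates the two sides of the step? The ring product and the separated reactants are the molecules to compare, and the same three levels have to be asked in turn. The calculation has a reaction energy that comes to -69.1 kcal/mol between the separate, relaxed molecules of the two sides, in electronic energy at B3LYP-D3(BJ)/def2-SVP in the gas phase. Next stands a reaction energy that comes to -60.3 kcal/mol between the separate, relaxed molecules of the two sides, in electronic energy at B3LYP-D3(BJ)/def2-TZVP//B3LYP-D3(BJ)/def2-SVP in the gas phase. The third entry is a reaction energy that comes to -67.2 kcal/mol between the separate, relaxed molecules of the two sides, in electronic energy at ωB97X-D/def2-TZVP//B3LYP-D3(BJ)/def2-SVP in the gas phase.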